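Which bonds are made and broken in `[CH:1]#[N+:5][O-:4].C[N:7]=[CH2:3]>>C[N:7]1[CH:1]=[N:5][O:4][CH2:3]1`, and how does the barrier of this step stand within its class? As drawn, from left to right, this step is a 1,3-dipolar cycloaddition of a nitrile oxide to an imine.

Two bonds have to be made, C1-N7 and O4-C3, and no bond breaks as drawn. C1-N5, a triple bond in the nitrile oxide, drops to a double bond, and N7-C3, the double bond of the imine, drops to a single bond. C1 carries one hydrogen and is the carbon end of the nitrile oxide; O4, its other end, bears a formal negative charge, and N5, between them, a formal positive charge. Neither formal charge remains in the product. In the imine, C3 is a methylene end and N7 carries a methyl group. The product is a five-membered ring running N7, C1, N5, O4, C3.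

Each barrier stands above the separated molecules; the level is B3LYP-D3(BJ)/def2-SVP throughout, and the kind of energy is electronic; nothing was optimised in a solvent model: the gas-phase geometries are kept, and the energy in such a model is computed on them as they are. From the gas phase to a conductor-like polarizable continuum model of acetonitrile this step's barrier goes from 9.5 kcal/mol to 10.9 kcal/mol; that makes a shift of +1.4 kcal/mol. Among the steps counted for the class, 73 in all, eight of ten shifts lie from +0.6 kcal/mol to +3.2 kcal/mol, around a median of +2.2 kcal/mol; this step, itself counted, lies within that span. For a further step that belongs to this class, the barrier in the conductor-like model of acetonitrile is estimated as the one in the gas phase plus 2.2 kcal/mol; the margin on that is 1.6 kcal/mol (so far does the span reach from its median); that margin is on the change of medium alone; at 1.6 kcal/mol the margin is over half of the median's 2.2 kcal/mol: the rule says which way the barrier shifts rather than how far. This step's barrier by the rule is 9.5 kcal/mol plus 2.2 kcal/mol, which is 11.7 kcal/mol; the calculation in the conductor-like model of acetonitrile gives 10.9 kcal/mol; the gap, 0.8 kcal/mol, lies inside the margin; the barrier in the gas phase, left as it is, lies 1.4 kcal/mol from the value computed in the conductor-like model of acetonitrile.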